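Student: How far is the barrier of this step corrected, in which direction, and what margin do I keep on a further step like it?

Tutor: Read the groups off the drawing first: in `C[C-:4]=[N+:2]=[C:3](C)[CH2:5][CH3:6]>>C[C:4](=[N:2][C:3](C)=[CH2:5])[CH3:6]` C4 bears a methyl group, and C3 bears a methyl group and an ethyl group whose carbons are C5 and C6. A carbon-carbon bond forms, a carbon-carbon bond breaks, a carbon-carbon single bond becomes a double bond and a carbon-nitrogen double bond becomes a single bond: this pattern the step shares with the other members of its class, steps that start from one molecule, all from a public data set, all recomputed at one level. For the class it counts which bonds change and which of them share an atom, nothing else in the molecule; no member has more than 9 non-hydrogen atoms. The reactant is an open chain: C4, N2 and C3 are linked by two double bonds, with a formal negative charge on C4 and a formal positive charge on N2. C5 is a methylene carbon between C3 and the terminal methyl carbon C6; C5 carries two hydrogens and C6 three. C6 is the carbon that changes partners: C6-C5 breaks and C6-C4 forms, in the same step. C3-C5 rises to a double bond, and C3-N2 drops to a single bond. The changing bonds share atoms: C6 stands in C6-C4 and C6-C5, C5 in C6-C5 and C3-C5, and C3 in C3-C5 and C3-N2. In the product C4 bears two methyl groups, C5 is a terminal methylene on C3, and every atom is formally neutral. The two barriers told here count from the minimum at the reactant end of the path; in this class one molecule passes through the saddle point; all at B3LYP-D3(BJ)/def2-SVP in the gas phase, the geometries and harmonic frequencies too. A barrier with zero-point energy is the electronic barrier plus the change in the energy that vibrations retain at absolute zero. This step has an electronic barrier of 59.8 kcal/mol; with zero-point energy it stands at 57.6 kcal/mol: a correction of -2.2 kcal/mol. 35 steps counted for the class: a median correction of -2.0 kcal/mol, four in five between -2.3 kcal/mol and -0.6 kcal/mol; this step's correction lies inside that range. With 2.0 kcal/mol taken off, the electronic barrier met the barrier with zero-point energy within 1.4 kcal/mol in at least four of five counted steps; the same serves for a further step of the class. Checked on this step itself: 57.8 kcal/mol from the rule, 57.6 kcal/mol from the calculation, a distance of 0.2 kcal/mol, inside the margin.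

How often such an estimate holds was counted on some computed cases of the class; for further cases it may hold less often.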